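The bonds to be made and broken are named by atom label in this line: `O=c1o[cH:2][cH:9][c:3](-c2ccccc2)[cH:1]1.OC[C:7]#[CH:4]>>O=C1O[C@H:2]2[CH:9]=[C:3](c3ccccc3)[C@@H:1]1[CH:4]=[C:7]2CO`. The step drawn here, read from left to right, is a Diels-Alder reaction of a 2-pyrone with an alkyne.

The left side holds two molecules. One is a six-membered unsaturated lactone: the ring oxygen stands between the carbonyl carbon and C2, and the chain C2, C9, C3, C1 closes the ring back to the carbonyl carbon. The other is a three-carbon alcohol with a terminal triple bond, C4-C7. The right side holds one molecule, a bicyclic lactone with C1 and C2 as its bridgeheads. Three bridges of two atoms each connect them: the carbonyl carbon with the ring oxygen, C3 with C9, and C4 with C7.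

Two bonds are new on the product side, C1-C4 and C2-C7, and each ties the lactone ring to the alkyne. No bond is lost outright. In a Kekulé drawing of the ring, C1-C3 and C9-C2 drop to single bonds, and C3-C9 rises to a double bond. C4-C7 drops from a triple to a double bond.

Of the four atoms that gain a bond, C2 carries the ring oxygen and a hydrogen, and C1 carries the carbonyl carbon and a hydrogen. C4 carries a hydrogen, and C7 carries the hydroxymethyl group. The phenyl group stands on C3. The new bond from C7 thus ends at the oxygen-bearing C2.

Each reaction energy is the difference between the separate, relaxed molecules of the two sides: what the product side has, less what the reactant side has; everything here is at B3LYP-D3(BJ)/def2-SVP in the gas phase, the geometries and harmonic frequencies too; the class is one in which two molecules become one. The electronic reaction energy of this step, -40.9 kcal/mol, becomes -36.4 kcal/mol with zero-point energy: the correction amounts to +4.5 kcal/mol. Zero-point energy is what vibrations hold even at absolute zero; where two molecules join, part of their translation and rotation turns into new vibrations, which add to the product side's zero-point energy. For the 22,029 computed steps of whatever class in which two molecules become one, the largest with 28 non-hydrogen atoms, the corrections centre on a median of +4.5 kcal/mol, with four in five between +3.4 kcal/mol and +5.6 kcal/mol; without a class to go by, the estimate is the electronic reaction energy plus 4.5 kcal/mol, give or take 1.1 kcal/mol. That margin comes from the classes counted, most of them cycloadditions, and holds less often outside them. Set apart as this class, 389 counted steps show a median correction of +4.1 kcal/mol, with +3.7 kcal/mol to +4.6 kcal/mol for four in five; this step's own correction lies inside that range. The finer rule puts the reaction energy with zero-point energy of a further step of the class at its electronic reaction energy plus 4.1 kcal/mol, margin 0.5 kcal/mol, that range's farthest reach from its median; what the margin covers is the correction's spread, not the error of a reaction energy. On this step the rule by the count of molecules gives -36.4 kcal/mol, which is the computed value to the tenth. With the class's median instead, -40.9 kcal/mol plus 4.1 kcal/mol makes -36.8 kcal/mol, 0.4 kcal/mol away from the computed -36.4 kcal/mol, inside the class's margin of 0.5 kcal/mol; here the coarser rule comes nearer.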